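Here is the step as drawn: `C=C/[CH:4]=[C:8](c1ccc(Cl)cc1)\[CH:6]=[CH:1]/[CH3:5]>>C=C[CH2:4]/[C:8](c1ccc(Cl)cc1)=[CH:6]\[CH:1]=[CH2:5]`. I start with what hangs on the reacting carbons. The atoms C4, C8, C6, C1 and C5 run in a row. A vinyl group sits on C4, and a chlorophenyl ring sits on C8, next in the row, with chlorine opposite the point of attachment. C5 is a methyl carbon at the far end, and it carries H5.

Reading across the arrow, H5 starts on C5 and ends on C4. The H5-C5 bond breaks and the H5-C4 bond forms. C5-C1 and C6-C8 each rise to a double bond, while C1-C6 and C8-C4 each drop to a single bond. As drawn, from left to right, this step is a [1,5]-sigmatropic hydrogen shift.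

How high is the barrier for this move? Does that figure stay put when I swap the kind of energy or the method? Where does the step end up?

For what comes next, energies are given in electronic energy at ωB97M-V/def2-TZVP//B3LYP-D3(BJ)/def2-SVP in the gas phase, unless something else is named, and a barrier is counted from the reactant at its lowest located minimum. Bare electronic energy is the starting point, and the calculation finds a 40.5 kcal/mol barrier in electronic energy above the reactant at its lowest located minimum at ωB97M-V/def2-TZVP//B3LYP-D3(BJ)/def2-SVP in the gas phase. Zero-point energy comes in next, with a 37.5 kcal/mol barrier in electronic energy with zero-point energy above the reactant at its lowest located minimum at ωB97M-V/def2-TZVP//B3LYP-D3(BJ)/def2-SVP in the gas phase.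

The enthalpy of activation is the heat taken up at constant pressure in going from the reactant to the saddle point. Counted that way, the step has a 36.8 kcal/mol barrier in enthalpy above the reactant at its lowest located minimum at ωB97M-V/def2-TZVP//B3LYP-D3(BJ)/def2-SVP in the gas phase.

Moving on to free energy, the computed figure is a 38.5 kcal/mol barrier in free energy (harmonic, 1 atm) above the reactant at its lowest located minimum at ωB97M-V/def2-TZVP//B3LYP-D3(BJ)/def2-SVP in the gas phase. The low modes get their own treatment in the next entry, a 38.4 kcal/mol barrier in free energy (low modes after Grimme, 1 atm) above the reactant at its lowest located minimum at ωB97M-V/def2-TZVP//B3LYP-D3(BJ)/def2-SVP in the gas phase. A change of standard state gives a 38.5 kcal/mol barrier in free energy (harmonic, 1 M) above the reactant at its lowest located minimum at ωB97M-V/def2-TZVP//B3LYP-D3(BJ)/def2-SVP in the gas phase. With both changes in place, the step has a 38.4 kcal/mol barrier in free energy (low modes after Grimme, 1 M) above the reactant at its lowest located minimum at ωB97M-V/def2-TZVP//B3LYP-D3(BJ)/def2-SVP in the gas phase.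

Now I hold the structures still and change the method. Keeping the structures of the saddle point and of the minima on both sides as B3LYP-D3(BJ)/def2-SVP gave them, the barrier in electronic energy above the reactant at its lowest located minimum in the gas phase is 37.5 kcal/mol at B3LYP-D3(BJ)/def2-SVP, 40.3 kcal/mol at B3LYP/6-31G(d), 38.9 kcal/mol at B3LYP-D3(BJ)/6-31G(d), 40.1 kcal/mol at ωB97X-D/6-311+G(d,p) and 40.5 kcal/mol at ωB97M-V/def2-TZVP. Method by method, set against B3LYP-D3(BJ)/def2-SVP, B3LYP/6-31G(d)//B3LYP-D3(BJ)/def2-SVP raises the barrier, counted from the reactant at its lowest located minimum, by 2.8 kcal/mol, both in electronic energy in the gas phase. Next in line, set against B3LYP-D3(BJ)/def2-SVP, B3LYP-D3(BJ)/6-31G(d)//B3LYP-D3(BJ)/def2-SVP raises the barrier, counted from the reactant at its lowest located minimum, by 1.5 kcal/mol, both in electronic energy in the gas phase. For the last comparison, set against B3LYP-D3(BJ)/def2-SVP, ωB97X-D/6-311+G(d,p)//B3LYP-D3(BJ)/def2-SVP raises the barrier, counted from the reactant at its lowest located minimum, by 2.6 kcal/mol, both in electronic energy in the gas phase.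

That leaves the far end of the step. The shift has a reaction energy in electronic energy between the minima at the two ends of the path at ωB97M-V/def2-TZVP//B3LYP-D3(BJ)/def2-SVP in the gas phase that comes to 1.6 kcal/mol. It also has a reaction energy in electronic energy between the minima at the two ends of the path at B3LYP-D3(BJ)/def2-SVP in the gas phase that comes to 3.1 kcal/mol.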